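`CC[B:2](CC)[CH2:3]/[CH:5]=[CH:9]/C(F)(F)F>>CC[B:2](CC)[C@@H:9](C(F)(F)F)[CH:5]=[CH2:3]`

`CC[B:2](CC)[CH2:3]/[CH:5]=[CH:9]/OC(F)(F)F>>CC[B:2](CC)[C@@H:9](OC(F)(F)F)[CH:5]=[CH2:3]`

As drawn, from left to right, either reaction is a 1,3-borotropic shift of an allylboron compound.

A single group separates the two reactants: C9 bears a trifluoromethyl group in the trifluoromethyl member and a trifluoromethoxy group in the trifluoromethoxy member, and the rest of each molecule is the same. In both groups three fluorine atoms stand on one carbon; that carbon is bonded directly to C9 in the trifluoromethyl member, whereas in the trifluoromethoxy member it is bonded to an oxygen atom, and this oxygen atom is bonded to C9. Each reactant is an allylborane: the boron atom B2 carries two ethyl groups and the methylene carbon C3, C3 is joined to C5, and C5 is double-bonded to C9. In both reactions B2-C9 forms and B2-C3 breaks. In the same step, C5-C9 drops to a single bond and C3-C5 rises to a double bond. The ethyl groups on B2 stay in place. The changed group sits directly on C9, an atom that gains a bond to boron. Each product has B2 on C9, a stereocentre as drawn, which holds a hydrogen atom, the diethylboryl unit, the changed group and a vinyl group made of C5 and the terminal methylene C3.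

All barriers here are electronic energies in the gas phase; each structure is the one optimised at B3LYP-D3(BJ)/def2-SVP, whatever the level of its energy; a gap is called only where it is larger than 1.0 kcal/mol; both members' barriers are counted from the reactant at its lowest located minimum. At B3LYP/def2-SVP, the trifluoromethyl member has a barrier of 16.4 kcal/mol and the trifluoromethoxy member one of 16.7 kcal/mol: the two lie 0.3 kcal/mol apart, too close to call. The trifluoromethyl member's barrier stands at 13.2 kcal/mol and the trifluoromethoxy member's at 14.5 kcal/mol at B3LYP-D3(BJ)/def2-SVP; the gap is 1.3 kcal/mol, and the lower barrier is the trifluoromethyl member's. With the change of level the trifluoromethyl member's barrier moves by -3.2 kcal/mol and the trifluoromethoxy member's by -2.2 kcal/mol; the gap between the two, counted as the trifluoromethoxy member's barrier less the trifluoromethyl member's, changes from +0.3 kcal/mol to +1.3 kcal/mol, by 1.0 kcal/mol. Over 90 counted pairs, made of 91 reactions of this class, a gap moves by 0.8 kcal/mol in the median where a barrier moves by 2.5 kcal/mol (sizes alone), and by 1.1 kcal/mol or less in eight pairs of ten; among the 57 pairs with a called gap at B3LYP/def2-SVP the order is the same at B3LYP-D3(BJ)/def2-SVP for 52, the other way round for none and too close to call for 5; this pair is among those counted. Turning to a further pair of the class, the gap at B3LYP/def2-SVP stands for the gap at B3LYP-D3(BJ)/def2-SVP, give or take 1.1 kcal/mol in eight cases of ten; a single barrier is another matter: its median move, 2.5 kcal/mol, is at least twice the gap's, 0.8 kcal/mol; the 1.1 kcal/mol comes from the spread of the gaps' moves and says nothing of the error of either level. With 1.0 kcal/mol, the move of this pair's gap lies within the allowance of 1.1 kcal/mol; and an order that cannot be called at B3LYP/def2-SVP is called at B3LYP-D3(BJ)/def2-SVP: the lower barrier is the trifluoromethyl member's.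

How often such an estimate holds was counted on some computed cases of the class; for further cases it may hold less often.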